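The reactant end of the path holds the two molecules on the left of this scheme: `C1C[N+:2]([O-:9])=[CH:4]C1.C/[CH:5]=[CH:8]/CO>>C[C@@H:5]1[C@@H:4]2CCC[N:2]2[O:9][C@H:8]1CO`. The step drawn here, read from left to right, is a 1,3-dipolar cycloaddition of a nitrone to an alkene.

Take the left-hand side atom by atom. The first molecule is a five-membered ring of N2, C4 and three methylene carbons. N2 carries a positive formal charge, holds a double bond to C4 and a single bond to O9, and O9 carries the negative formal charge. The second molecule is an open chain around the double bond between C5 and C8. C5 bears a methyl group, C8 bears a hydroxymethyl group, and the two groups stand trans across that double bond as drawn.

Now compare the right-hand side. C4-C5 forms, and O9-C8 forms. C4-N2 drops to a single bond, and C5-C8 drops to a single bond. O9 stays attached to N2. The new ring runs N2, O9, C8, C5, C4 and has five members. It shares the bond between N2 and C4 with the old ring, so the product is a fused pair of five-membered rings. C4, C5 and C8 are all stereocentres in the product, and the methyl group stays on C5. The transition state on this path is endo, with the methyl group as the reference.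

Unless something else is named, an energy here is an electronic energy at B3LYP-D3(BJ)/def2-SVP in the gas phase and a barrier is counted from the complex of the two partners. Bond orders are Wiberg bond orders in the IAO basis.

How far apart are C4 and C5, and O9 and C8, near the start of the stretch in which the bonds change? In the calculation, 3% into the stretch of the path in which the bonds change, the electronic energy at B3LYP-D3(BJ)/def2-SVP in the gas phase stands at 7.6 kcal/mol above the complex of the two partners; C4-C5 is 2.72 Å long (bond order 0.05), O9-C8 is 2.56 Å long (0.06).

C4 and O9 are the two atoms of the ring-side molecule that take up new partners, and C5 and C8 are their counterparts on the chain. Along the path the bonds change in one stage. Where, then, does the transition state lie? 50% of the stretch of the path in which the bonds change lies before the transition state. Bond orders offer a second way of placing it: the two forming bonds have made 41% of their change in bond order at the transition state, on average: by that measure (under 40% early, over 60% late) it is central; where it lies on the way, in per cent of the stretch, is another measure.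

How high does the transition state stand? The calculation assigns it a barrier that comes to 19.6 kcal/mol above the complex of the two partners, in electronic energy at B3LYP-D3(BJ)/def2-SVP in the gas phase. A second level of theory, on the same geometry, assigns it a barrier that comes to 21.5 kcal/mol above the complex of the two partners, in electronic energy at ωB97M-V/def2-TZVP//B3LYP-D3(BJ)/def2-SVP in the gas phase.

Past the transition state, what do C4-C5 and O9-C8 look like? 76% into the stretch of the path in which the bonds change, the electronic energy at B3LYP-D3(BJ)/def2-SVP in the gas phase stands at 8.5 kcal/mol above the complex of the two partners; C4-C5 is 1.80 Å long (bond order 0.80), O9-C8 is 1.82 Å long (0.67). The path goes on beyond the point at 76% of that stretch: the energy there is still 23.7 kcal/mol above the minimum at the product end of the path. For the path as a whole, the calculation finds a -15.2 kcal/mol reaction energy between the minima at the two ends of the path, in electronic energy at B3LYP-D3(BJ)/def2-SVP in the gas phase.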